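`[c:1]1([c:6]([c:5]([C:11](=O)[O:9]CC)[s:8]c1SC(C)C)-[c:12]1[c:4](ccc[cH:7]1)[O:10]C)[C:3]#N`

You are looking at a thiophene ring and a benzene ring, joined by a single bond from C6 of the thiophene to C12 of the benzene. Here is the whole molecule: `[c:1]1([c:6]([c:5]([C:11](=O)[O:9]CC)[s:8]c1SC(C)C)-[c:12]1[c:4](ccc[cH:7]1)[O:10]C)[C:3]#N` The part that moves is that link, C6-C12. The step is the passage of two joined aromatic rings through one plane. What sits around the bond? Around C6-C12, C5 bears an acyl carbon, C1 bears a cyano group, C4 bears a methoxy group and C7 bears a hydrogen. Every figure you meet below has one origin. The coordinates and energies come from OrbMol v2, a neural network potential.

The forecaster saw only the drawing and the motion, and judged that the ester at C5, the cyano group at C1 and the methoxy oxygen O10 on one side of the benzene ring held the rings well out of one plane at the start. The twist was not taken to reach a full right angle, for the five-membered ring splays its substituents outward and some conjugation was thought to survive. The forecaster pictured the ester lying roughly in the thiophene plane at the start, its carbonyl conjugated to the ring. In the flat passage, C3 was pressed against the methoxy side while the ester met only the small H7, which seemed the gentler route, with the largest groups kept apart. The slim cyano group was thought able to bend away, with the methoxy methyl pointing off and only O10 facing C3, though the electrons on O10 were still felt to push against the cyano group. The ester, unable to stay flat against H7, was expected to turn out of the thiophene plane at a cost in conjugation, while the central bond stretched and the rings buckled. Such ortho crowding looked stiff for a pair of six-membered rings, but the wider thiophene geometry and the slim cyano group brought the forecast barrier down to a moderate value.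

Now turn to the calculation, and take the energy first. The zero is the starting form, in gas-phase electronic energy. The passage takes a 17.8 kcal/mol barrier. The barrier belongs to a single starting conformer. How do the two ends compare? End minus start comes to 0.1 kcal/mol, and the two count as level. And the forecast? The guess for the barrier, 14.0 kcal/mol, turned out 3.8 kcal/mol too low. What stands behind these energies? The potential approximates ωB97M-V with def2-TZVPD.

Next comes the geometry. How far do the rings turn? The twist about C6-C12 is about 60° at the start, 2° at the transition state and about 60° at the end. The forecast of 65° for the twist at the start was about 5° too wide. Which edges meet in the passage? At the saddle point C5 faces C7 and C1 faces C4. The dihedral angle C5-C6-C12-C4 is -176° at the saddle point. Where is the tightest spot? On the edge where C5 faces C7, the closest contact at the saddle point is C11···H7 at 2.12 Å. And on the other edge? Where C1 passes C4, the nearest approach is C3···O10 at 2.44 Å. What of the ester on C5? The group joined through C11-C5 turns as well. Does the link between the rings respond? C6-C12 measures 1.50 Å at the saddle, against 1.48 Å at the start and 1.48 Å at the end. What about the angle at C6? The angle C5-C6-C12 reads 122° in the transition state, against 127° at the start and 127° at the end. Keep one limit in mind before you leave this molecule. Only this passage was computed, not the one that brings C5 past C4.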